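Look at the board with me, class: `CC(=O)N(C)[C:9]1=[CH:8][C@@H:4](C)[S:3](=O)(=O)[CH2:7]1>>CC(=O)N(C)[C:9](/[CH:8]=[CH:4]/C)=[CH2:7].O=[S:3]=O`.

At first sight the forecaster pictured both carbon-sulfur bonds loosening together in one concerted motion. What can you read off the drawing yourselves? The ring has five members: S3, C4, C8, C9 and C7. S3 carries two oxygens, C4 carries a methyl group, C7 is a methylene, and C9 bears the nitrogen of an amide. On the right-hand side C4-S3 and C7-S3 break, C8-C9 drops to a single bond, and C4-C8 and C9-C7 rise to double bonds.

As drawn, from left to right, this step is a cheletropic loss of sulfur dioxide from a 3-sulfolene to a diene.

How high should the barrier be? The forecaster reasoned that the step would need no charge separation because all the changing bonds belonged to one cyclic array of orbitals. It expected the step to run thermally. The forecaster argued that the amide nitrogen on C9 should spread the electron density flowing into the new conjugation and trim the barrier a little.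

And the lengths? You can see that C4 is a secondary carbon and C7 an unsubstituted methylene. The forecaster reasoned that the bond from C4 to S3 would be the weaker one. It expected positive character at C4 to be better stabilized. The forecaster concluded that C4-S3 should be the more advanced bond and clearly longer than C7-S3.

Where would the transition state sit along the path? The forecaster judged that both bonds would be stretched there and still unsevered. It concluded that the transition state would be central.

Now turn to the calculation. The optimised structure is a saddle point with a single imaginary frequency of 212i cm-1. Take C4-S3: the path sets out from a C4-S3 distance of 1.85 Å at the reactant end of the path and reaches a C4-S3 distance of 2.47 Å at the transition state. The forecast of 2.52 Å for C4-S3 was 0.05 Å too long, which counts as a hit. Now C7-S3: the path sets out from a C7-S3 distance of 1.84 Å at the reactant end of the path and reaches a C7-S3 distance of 2.10 Å at the transition state. The forecast of 2.34 Å for C7-S3 was 0.24 Å too long.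

How do the two bonds share the motion at the saddle point? C4-S3 makes up 52% of the stretching of the two breaking bonds in the imaginary mode, and C7-S3 makes up 48% of the stretching of the two breaking bonds in the imaginary mode.

How far have the bonds come? Charges are IAO charges and bond orders are Wiberg bond orders in the IAO basis, at B3LYP-D3(BJ)/def2-SVP. For the two bonds to sulfur you find a bond order of 0.27 for C4-S3 at the transition state beside a bond order of 0.48 for C7-S3. The carbon frame of the diene shows a bond order of 1.40 for C4-C8, a bond order of 1.24 for C9-C7 and a bond order of 1.43 for C8-C9. Follow the sulfur atom as well: the path carries 1.90 e on S3 at the reactant end of the path and then 1.50 e on S3 at the transition state. Next comes the progress of each bond: C4-S3 has covered 63% of the way to its product bond order, and C7-S3 has covered 40% of the way to its product bond order. At the transition state, C7-S3 is less advanced than C4-S3. On average the two breaking bonds stand at 52% of their change in bond order at the transition state. On the position of the saddle point, the blind forecast that the transition state would be central holds: the saddle point is central. The path runs in two stages through a single transition state, with no minimum between them.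

Now the energies. Barriers are counted from the reactant at its lowest located minimum; unless something else is named they are given in free energy (low modes after Grimme, 1 M), in the gas phase, at ωB97X-D/def2-SVP//B3LYP-D3(BJ)/def2-SVP. Between the two sides of the step stands a reaction energy of -4.6 kcal/mol in free energy (low modes after Grimme, 1 M) between the separate, relaxed molecules of the two sides at ωB97X-D/def2-SVP//B3LYP-D3(BJ)/def2-SVP in the gas phase. And how high is the climb? The step needs a barrier of 25.0 kcal/mol in free energy (low modes after Grimme, 1 M) above the reactant at its lowest located minimum at ωB97X-D/def2-SVP//B3LYP-D3(BJ)/def2-SVP in the gas phase. The blind forecast of 33.0 kcal/mol for the barrier in free energy (low modes after Grimme, 1 M) above the reactant at its lowest located minimum at ωB97X-D/def2-SVP//B3LYP-D3(BJ)/def2-SVP in the gas phase was 8.0 kcal/mol too high.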